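`Brc1ccc([CH2:5][OH:8])cc1.C[CH:7]=[O:9]>>Brc1ccc([CH:5]=[O:8])cc1.C[CH2:7][OH:9]`

`C1CC1[CH2:5][OH:8].C[CH:7]=[O:9]>>C1CC1[CH:5]=[O:8].C[CH2:7][OH:9]`

The two reactions drawn here belong to one class: read from left to right, each is an uncatalysed transfer of two hydrogens from an alcohol to a carbonyl group.

The single change between the two structures is the group on C5: the 4-bromophenyl member carries a 4-bromophenyl group there, the cyclopropyl member a cyclopropyl group. Each starting alcohol is a primary alcohol: C5 bears H5, a second hydrogen and the hydroxyl group made up of O8 and H8. The partner in both reactions is acetaldehyde, whose carbonyl carbon C7 is double-bonded to O9 and carries a methyl group. Two bonds form and two break: H5-C7 and H8-O9 form, while H5-C5 and O8-H8 break. C5-O8 rises to a double bond, and C7-O9 drops to a single bond. The changed group is bonded directly to C5, a reacting atom that gives up H5. In the 4-bromophenyl member, the bromine stands further off, on the benzene ring carbon opposite the ring carbon joined to C5. The cyclopropyl group is a ring of three carbons. Both reactions give ethanol, with the former H5 on C7 and the former H8 on O9. The other product is an aldehyde with C5 as its carbonyl carbon, and the changed group stays bonded to C5.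

One set of geometries, from the gas phase, serves both media; either member's barrier starts from the separated molecules; which barrier is the lower is said only for gaps over 1.0 kcal/mol; the kind of energy and the level stay the same throughout: electronic energy, at B3LYP-D3(BJ)/def2-SVP.

The 4-bromophenyl member's barrier stands at 17.4 kcal/mol and the cyclopropyl member's at 20.2 kcal/mol in the gas phase; between the two lies a gap of 2.8 kcal/mol, the 4-bromophenyl member being the lower.

The 4-bromophenyl member comes to a barrier of 19.8 kcal/mol in a conductor-like polarizable continuum model of acetonitrile, the cyclopropyl member to one of 21.7 kcal/mol: the 4-bromophenyl member has the lower barrier, by 1.9 kcal/mol.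

The barriers move by +2.4 kcal/mol for the 4-bromophenyl member and by +1.5 kcal/mol for the cyclopropyl member between the gas phase and the conductor-like model of acetonitrile; taken as the cyclopropyl member's barrier less the 4-bromophenyl member's, the gap is +2.8 kcal/mol in the gas phase and +1.9 kcal/mol in the conductor-like model of acetonitrile, a move of 0.9 kcal/mol.

Over 250 counted pairs, made of 226 reactions of this class, the median size of a barrier's move is 2.4 kcal/mol, that of a gap's move 0.4 kcal/mol; 0.9 kcal/mol or less is the move of eight gaps in ten; among the 136 pairs with a called gap in the gas phase the order is the same in the conductor-like model of acetonitrile for 111, the other way round for none and too close to call for 25; this pair is among those counted.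

Turning to a further pair of the class, take the gap in the gas phase as the estimate of the gap in the conductor-like model of acetonitrile, usually to within 0.9 kcal/mol; a barrier by itself moves by 2.4 kcal/mol in the median, at least twice as far as a gap (0.4 kcal/mol); these numbers are on the change of medium alone, not on how true the continuum model is.

Here the gap moves by 0.9 kcal/mol, which is within the allowance of 0.9 kcal/mol; the order of the two holds, with the 4-bromophenyl member the lower in the gas phase as in the conductor-like model of acetonitrile.

How often such an estimate holds was counted on some computed cases of the class; for further cases it may hold less often.

Outside that comparison, on the same geometries, the more reliable ωB97M-V/def2-TZVP gives gas-phase barriers of 26.7 kcal/mol for the 4-bromophenyl member and 28.9 kcal/mol for the cyclopropyl member.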